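`COC[NH2+:5][BH3-:3].CC[C:7](C(F)(F)F)=[O:9]`

Both reactions start from the same molecule, `COC[NH2+:5][BH3-:3]`, and both give the same boron compound, `BNCOC`. In both, the partner is a ketone with a trifluoromethyl group on its carbonyl carbon C7, and this ketone takes up two hydrogens. The ethyl member shows the atoms: `COC[NH2+:5][BH3-:3].CC[C:7](C(F)(F)F)=[O:9]>>COC[NH:5][BH2:3].CC[C@@H:7](C(F)(F)F)[OH:9]`. H3 moves from B3 to C7, and H5 moves from N5 to O9. Two bonds form, H3-C7 and H5-O9, and two break, B3-H3 and H5-N5. C7-O9 drops to a single bond, and the ketone ends as the alcohol `CC[C@H](O)C(F)(F)F`.

The one change is the remaining group on C7: ethyl in one reaction, cyclopropyl in the other, `[O:9]=[C:7](C1CC1)C(F)(F)F`. This group stands directly on a reacting atom, C7, which gains a bond to the former H3. B3 and N5 lie in the other molecule. Does a change at C7 reach the barrier? Does it touch only the new bond at C7, or also the bonds at O9, B3 and N5?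

How high is the barrier in each reaction? The setting, unless another is named: electronic energy, ωB97M-V/def2-TZVP//B3LYP-D3(BJ)/def2-SVP, the gas phase, with a barrier measured from the separated molecules. In the calculation, from the ethyl member to the cyclopropyl member the barrier in electronic energy above the separated molecules at ωB97M-V/def2-TZVP//B3LYP-D3(BJ)/def2-SVP in the gas phase goes up by 3.5 kcal/mol, from -0.2 kcal/mol to 3.3 kcal/mol.

Where on the path does each transition state stand? Bond orders are Wiberg bond orders in the IAO basis, at B3LYP-D3(BJ)/def2-SVP. The transition state is early in both members.

The bond to start from is H3-C7, the new bond on the carbon that carries the changed group. At the transition state of the ethyl member, H5-O9 is less advanced than H3-C7, and at the transition state of the ethyl member, H5-N5 is less advanced than H3-C7. Turning to the other reaction, H3-C7 is further along than H5-O9 at the transition state of the cyclopropyl member, and at the transition state of the cyclopropyl member, H3-C7 is further along than H5-N5.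

The hydrogen on its way to C7 comes from B3, so B3-H3 is the next bond to ask about. B3-H3 and H3-C7 are about equally far along at the transition state of the ethyl member, and B3-H3 is further along than H5-O9 at the transition state of the ethyl member. B3-H3 is further along than H5-N5 at the transition state of the ethyl member. For the other ring-bearing partner, at the transition state of the cyclopropyl member, H5-O9 is less advanced than B3-H3, and B3-H3 is further along than H5-N5 at the transition state of the cyclopropyl member.

What of the two bonds around H5, the one forming at O9 and the one breaking at N5? H5-O9 and H5-N5 are about equally far along at the transition state of the ethyl member, and H5-O9 and H5-N5 are about equally far along at the transition state of the cyclopropyl member.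

How do the two reactions stand side by side, bond by bond? The two members are about the same in the mean share of their change in bond order that the four forming and breaking bonds have made, the share of its change in bond order that H5-O9 has made, the share of its change in bond order that H3-C7 has made, the share of its change in bond order that H5-N5 has made, the share of its change in bond order that B3-H3 has made and the synchronicity, all at the transition state.

Where does each step end? Set side by side in the calculation, the reaction energy in electronic energy between the separate, relaxed molecules of the two sides at ωB97M-V/def2-TZVP//B3LYP-D3(BJ)/def2-SVP in the gas phase for the ethyl member, -27.6 kcal/mol, is lower than that for the cyclopropyl member, -24.7 kcal/mol.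

How do the two barriers stand at the level where the geometries were optimised? As computed, the barrier in electronic energy above the separated molecules at B3LYP-D3(BJ)/def2-SVP in the gas phase for the ethyl member, -7.9 kcal/mol, is lower than that for the cyclopropyl member, -3.8 kcal/mol.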